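How high is the barrier to turning this cyclopropane carboxamide about its amide bond, and what remains of that barrier in free energy? The case is `c1c(C(C)(C)C)onc1NC(Nc1ccc(cc1)-c1no[c:6](c1)[NH:2][C:3]([CH:5]1CC1)=[O:1])=O`. The step is a rotation about the carbon-nitrogen bond of an N-aryl amide. The moving bond joins C3, which carries the carbonyl oxygen O1 and the cyclopropane carbon C5, to N2, which carries H2 and C6. C6 belongs to an isoxazole ring, where it is bonded to the ring oxygen. The opposite end of that ring bears a benzene ring, and from there a urea leads to another isoxazole with a tert-butyl group. OrbMol v2 (a neural network potential) produced both geometries and energies. The drawing leaves several questions open. On which side of the carbonyl do C6 and H2 pass each other? Does N2 keep its three bonds in one plane during the turn, or does it fold? Does C3-N2 stretch at the top, and do the bonds around C3 take part? Do the start and the end share one energy?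

The geometry answers these in turn. C6 and H2 trade places: C6 is on the side of O1 at the outset, H2 at the finish. The dihedral angle O1-C3-N2-H2 passes from about 180° through 69° at the top to about 5°, and the torsion angle O1-C3-N2-C6 goes from about 0° at the outset to -63° at the top and to about -165° at the finish. At the top C6 and H2 straddle the carbonyl plane and lean toward O1. C3-N2 passes from 1.38 Å at the outset to 1.46 Å at the top and to 1.39 Å at the finish. OrbMol v2 stands in for ωB97M-V in def2-TZVPD. The sum of the three bond angles at N2 moves from 360° through about 340° at the top to 360°. C3-C5 runs from 1.49 Å through 1.47 Å at the top to 1.49 Å, and C3-O1 is 1.21 Å at the outset, 1.20 Å at the top and 1.21 Å at the finish.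

The energies complete the account. The measure is gas-phase electronic energy, from the starting minimum, unless said otherwise. The turn passes a saddle point 16.1 kcal/mol above the start in electronic energy and meets a barrier of 15.4 kcal/mol in free energy (298 K, one atmosphere, low modes treated after Grimme). One starting conformer stands behind the barrier. The end lies 3.2 kcal/mol above the start in electronic energy, and in free energy at 298 K the end lies at 3.2 kcal/mol against the start. The same top gives a barrier of 12.9 kcal/mol in electronic energy for the way back. Only one of the two paths over the top was followed.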